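On seeing the structures, the forecaster judged that two cyano groups on one alkene carbon would dominate the electronics. The step in question is `C=CC[N+:6](=[CH2:5])[O-:7].N#C[C:1](C#N)=[CH2:9]>>C=CC[N:6]1[CH2:5][CH2:9][C:1](C#N)(C#N)[O:7]1`. The step drawn here, read from left to right, is a 1,3-dipolar cycloaddition of a nitrone to an alkene. Partner A is `C=CC[N+:6](=[CH2:5])[O-:7]`, which bears C5, N6 and O7, and partner B is `[CH2:9]=[C:1](C#N)C#N`, which bears C1 and C9. As drawn, N6 bears a formal positive charge and O7 a formal negative charge, while C5 is a methylene end joined to N6 by a double bond. C9 is the unsubstituted methylene end of the alkene, and C1 carries both cyano groups. C5-C9 and O7-C1 are the two bonds that form, and the atoms C5, C9, C1, O7 and N6 make up the five-membered ring of the product. In that ring, C5-N6 and C9-C1 drop to single bonds.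

The forecaster reasoned that partner B would be a strong acceptor, with C9 as its electrophilic end and C1 as the place for negative charge. It mistook C5 for the nucleophilic end of partner A, which in a nitrone is the oxygen, and inferred that C5 would reach toward C9 first. The forecaster expected O7 to be drawn to C1, and it expected O7-C1 to trail C5-C9. The forecaster pictured a fairly short C5-C9 distance and a quite long O7-C1 distance at the transition state. It reasoned that the electronic match of the two partners would keep the barrier down. Some tightening should remain on the way from the complex of the two partners to the saddle point, and it should add to the free energy barrier. The forecaster concluded that the transition state would sit early on the path, with one forming bond hardly begun and the other partly formed.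

The calculation takes up these questions in turn. The level is ωB97M-V/def2-TZVP//B3LYP-D3(BJ)/def2-SVP in the gas phase and the energies are given in free energy (low modes after Grimme, 1 M), unless something else is named; a barrier is counted from the complex of the two partners. With the saddle point and the minima on both sides kept as optimised at B3LYP-D3(BJ)/def2-SVP, the barrier in free energy (low modes after Grimme, 1 M) above the complex of the two partners in the gas phase comes to 7.7 kcal/mol at B3LYP-D3(BJ)/def2-SVP, 6.8 kcal/mol at B3LYP-D3(BJ)/6-31G(d), 9.9 kcal/mol at B3LYP-D3(BJ)/def2-TZVP, 12.0 kcal/mol at M06-2X/def2-TZVP and 11.6 kcal/mol at ωB97M-V/def2-TZVP. The blind forecast of 11.0 kcal/mol for the barrier in free energy (low modes after Grimme, 1 M) above the complex of the two partners at ωB97M-V/def2-TZVP//B3LYP-D3(BJ)/def2-SVP in the gas phase lies 0.6 kcal/mol under the calculated value and counts as a hit. The step as a whole comes to a reaction energy of -20.1 kcal/mol in free energy (low modes after Grimme, 1 M) between the minima at the two ends of the path at ωB97M-V/def2-TZVP//B3LYP-D3(BJ)/def2-SVP in the gas phase. Among the frontier orbitals of the two molecules, the gap from the HOMO of partner B to the LUMO of partner A at B3LYP-D3(BJ)/def2-SVP, 8.0 eV, is larger than the gap from the HOMO of partner A to the LUMO of partner B at B3LYP-D3(BJ)/def2-SVP, 3.1 eV.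

Next comes the geometry. The path runs in one stage, through a saddle point with a single imaginary frequency of 406i cm-1. Of the stretching of the two forming bonds in the imaginary mode, C5-C9 makes up 93%, and of the stretching of the two forming bonds in the imaginary mode, O7-C1 makes up 7%. The optimised saddle point has a C5-C9 distance of 2.03 Å at the transition state. On this distance, the forecast of 2.15 Å for C5-C9 is 0.12 Å longer than the calculated value and counts as a hit. Its counterpart across the forming ring stands at an O7-C1 distance of 2.41 Å. The forecast of 2.55 Å for O7-C1 is 0.14 Å longer than the calculated value and counts as a hit. The finished ring has a C5-C9 distance of 1.54 Å at the product end of the path and an O7-C1 distance of 1.45 Å.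

The electronic structure of the saddle point remains. Charges are IAO charges and bond orders are Wiberg bond orders in the IAO basis, at B3LYP-D3(BJ)/def2-SVP. The forming bonds show C5-C9 with a bond order of 0.48 at the transition state and O7-C1 with a bond order of 0.19. Inside the partners, the three bonds around the reacting atoms show C5-N6 with a bond order of 1.31, C9-C1 with a bond order of 1.39 and N6-O7 with a bond order of 1.35. Between the two molecules, partner A has given up 0.20 e of charge at the transition state, and partner B has taken up 0.20 e of charge at the transition state. C5-C9 has covered 47% of the way to its product bond order at the transition state, and O7-C1 has covered 19% of the way to its product bond order. On average the two forming bonds stand at 33% of their change in bond order. As to the position of the saddle point on the path, the blind forecast that the transition state would be early holds: the transition state is early.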